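`C/[N+:2]([CH2-:5])=[CH:9]\c1ccc(F)cc1.CS[C:8]#[CH:4]>>CS[C:8]1=[CH:4][C@H:9](c2ccc(F)cc2)[N:2](C)[CH2:5]1`

`C/[N+:2]([CH2-:5])=[CH:9]\[C:1](C)=O.CS[C:8]#[CH:4]>>CS[C:8]1=[CH:4][C@H:9]([C:1](C)=O)[N:2](C)[CH2:5]1`

The two reactions shown share their class: either one, taken from left to right as drawn, is a 1,3-dipolar cycloaddition of an azomethine ylide to an alkyne.

Both reactions have one and the same alkyne on the left-hand side, with a methylsulfanyl group on C8 and a hydrogen on C4. Its partner on that side is in each case an azomethine ylide with a methyl group on N2: N2 bears a formal positive charge and a double bond to C9, and the methylene end C5, bonded to N2, bears a formal negative charge. The right-hand side of each reaction is one neutral molecule, a ring of five atoms in the sequence N2, C5, C8, C4, C9. Two bonds form, the same in both members: C9-C4 and C5-C8. C4-C8, a triple bond on the left-hand side, is a double bond on the right-hand side, and the double bond between C9 and N2 is a single bond there; the two formal charges are gone. C9 is a stereocentre on the right-hand side, where it lies in the ring between N2 and C4. The one group that is changed stands on C9 on both sides, directly on an atom whose bonds change. In the 4-fluorophenyl member this group is a benzene ring bonded to C9 through one ring carbon, with the fluorine at the para position. In the acetyl member it is a carbonyl group bonded to C9 through its carbon C1, which also bears a methyl group.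

The four reaction energies are computed at B3LYP-D3(BJ)/def2-SVP for the gas phase; the same structures, optimised at B3LYP-D3(BJ)/def2-SVP, are used for both kinds of energy, and the harmonic frequencies come from that level; one definition serves both members: right-hand side less left-hand side, taken between the separate, relaxed molecules of the two sides; a difference of 1.0 kcal/mol or less is too close to call; above that, the lower reaction energy is the more negative or less positive one; zero-point correction means adding, for each molecule, the energy that its harmonic vibrations keep at absolute zero.

The 4-fluorophenyl member's reaction energy in electronic energy amounts to -87.2 kcal/mol, the acetyl member's to -73.8 kcal/mol: the 4-fluorophenyl member is lower in reaction energy by 13.4 kcal/mol.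

Taken in the zero-point-corrected energy, the reaction energy is -82.4 kcal/mol in the 4-fluorophenyl member's case and -69.5 kcal/mol in the acetyl member's: the 4-fluorophenyl member is lower in reaction energy by 12.9 kcal/mol.

Run the acetyl member's reaction forwards and the 4-fluorophenyl member's backwards, on paper: the energy of that exchange is the acetyl member's reaction energy less the 4-fluorophenyl member's.

The 4-fluorophenyl member's reaction energy shifts by +4.8 kcal/mol between electronic energy and the zero-point-corrected energy; the acetyl member's shifts by +4.3 kcal/mol; the difference reads +13.4 kcal/mol in electronic energy and +12.9 kcal/mol in the zero-point-corrected energy and so changes by 0.5 kcal/mol.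

In this class, where 876 pairs of 582 reactions are counted, the median sizes are 4.7 kcal/mol for the shift of a reaction energy and 0.3 kcal/mol for the change of a difference; in eight pairs out of ten the change stays at 0.7 kcal/mol or less; 763 pairs can be ranked in electronic energy, and in the zero-point-corrected energy the ranking is unchanged in 748, reversed in none and lost, as too close, in 15; the pairs counted for the class include this pair.

For one more pair from the class, the difference in the zero-point-corrected energy can be put equal to the one in electronic energy, a rule that is off by 0.7 kcal/mol or less eight times out of ten; the lower member stays the lower in 748 of 763 pairs that can be ranked; single reaction energies are shifted at least twice as much, 4.7 kcal/mol against 0.3 kcal/mol in the median; the counts compare one setting with the other and give no verdict on the harmonic treatment.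

For this pair the rule is off by 0.5 kcal/mol, a miss within the 0.7 kcal/mol that covers eight pairs in ten; the ranking is the same both times: the 4-fluorophenyl member lies lower in electronic energy and in the zero-point-corrected energy.

How often such an estimate holds was counted on some computed cases of the class; for further cases it may hold less often.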